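Bonds to make and break in `Fc1cccc([C@@H:3]2[CH:9]=[CH:6][O:1]2)c1>>Fc1cccc(/[CH:3]=[CH:9]\[CH:6]=[O:1])c1`: O1-C3 breaks, O1-C6 rises to a double bond, C9-C3 rises to a double bond, and C6-C9 drops to a single bond. As drawn, from left to right, this step is a four-electron ring opening of a 2H-oxete.

Notes to self, starting with the reactant. The ring has four atoms, in the order O1, C3, C9, C6 and back to O1. O1 is the one heteroatom of the ring, and its two neighbours are C3 and C6. C3 is the one saturated ring carbon and the one stereocentre of the molecule: besides O1 and C9 it bears a hydrogen and the aryl ring. That aryl ring is a benzene ring with a fluorine meta to the carbon joined to C3. C9 and C6 are the two alkene carbons of the ring, and each bears one hydrogen and nothing else beyond its ring neighbours. C6 carries O1 directly. The fluorine stands on none of the reacting atoms.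

Every bond on the list is a ring bond, and no pair of atoms that is unbonded in the reactant ends up bonded. The aryl ring and the three carbon-hydrogen bonds at C3, C9 and C6 stay as drawn.

New in the product is an open chain with an aldehyde at one end, where C6 keeps its hydrogen and O1 is the carbonyl oxygen with C6 as its sole neighbour. C3 is now an alkene carbon bearing the aryl ring and its hydrogen, and the stereocentre is gone. The alkene is drawn Z, with the aryl ring on C3 and C6 on C9 on the same side.

Counted from the reactant at its lowest located minimum; in this class one molecule passes through the saddle point; all at B3LYP-D3(BJ)/def2-SVP in the gas phase, the geometries and harmonic frequencies too. The energy that vibrations keep at absolute zero, the zero-point energy, differs between starting point and saddle point: that difference is added. 24.3 kcal/mol in electronic energy, 22.5 kcal/mol with zero-point energy: a correction of -1.8 kcal/mol. 212 reactions of the class are counted: their median correction is -1.8 kcal/mol, and four of five run from -2.0 kcal/mol to -1.3 kcal/mol. A margin of 0.5 kcal/mol around the electronic barrier less 1.8 kcal/mol took in at least four in five of these reactions: keep it for a further reaction. 24.3 kcal/mol less 1.8 kcal/mol leaves 22.5 kcal/mol; computed: 22.5 kcal/mol; the gap, 0.0 kcal/mol, lies inside the margin.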